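The forecaster's first thought on seeing `[cH:5]1[c:12]([cH:4]c[c:2]([N+]([O-])=O)[c:10]1[O:3][C:7](C)(C)[CH:9]=[CH2:1])C(OCc1ccc(-c2oc3c(c2C(NCC(C)C)=O)cccc3)cc1)=O>>C1=[C:2]([N+](=O)[O-])[C:10](=[O:3])[C@H:5]([C:12](C(OCc2ccc(-c3oc4ccccc4c3C(=O)NCC(C)C)cc2)=O)=[CH:4]1)[CH2:1][CH:9]=[C:7](C)C` concerned the tertiary carbon C7. The reaction is the Claisen rearrangement of an allyl aryl ether. In the reactant, O3 joins the ring carbon C10 to C7, and C7 bears two methyl groups and a vinyl group made of C9 and C1. Around the ring, C10 has C2 on one side, which carries the nitro group, and C5 on the other, which carries a hydrogen; C12, the neighbour of C5, bears the ester group. In the product, C1-C5 is a new bond and C7-O3 is lost. O3-C10, C9-C7 and C12-C4 each rise to a double bond, and C1-C9 becomes single.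

The forecaster judged the two methyl groups on C7 to matter most. It reasoned that they would weaken C7-O3 and stabilise positive character on the allyl fragment. The nitro group beside the oxygen should make the aryloxy fragment a better acceptor of negative charge, and the ester group should help it. The forecaster concluded that these effects would push the transition state toward a dissociative structure. The forecaster reasoned that the tertiary ether would be destabilised in the reactant, and it reasoned that this would lower the barrier further. The forecaster assumed the parent allyl aryl ether as its reference for the barrier. It judged that the tertiary carbon and the polarising acceptors should bring the barrier below that reference. It reasoned that part of the price of giving up the benzene ring would remain. The remote benzofuran amide portion should be a spectator. For the geometry, the forecaster expected C7-O3 to be stretched beyond its value in the parent case, and it expected C1-C5 to be the longer of the two partial bonds.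

Energies and coordinates were computed with the neural network potential OrbMol v2. Gas-phase electronic energy is meant, counted from the minimum on the reactant side. Bond orders are Wiberg's, from GFN2-xTB.

This step has a reaction energy that comes to 8.9 kcal/mol from the first minimum to the last. The reactant faces a 32.4 kcal/mol barrier, and the blind guess of 28.0 kcal/mol for the barrier proved 4.4 kcal/mol too low. The path started from one initial conformer.

At the transition state, the two bonds drawn as changing show C1-C5 with a bond order of 0.33 at the transition state and C7-O3 with a bond order of 0.21. Within the aryloxy fragment the computation yields O3-C10 with a bond order of 1.51, C10-C5 with a bond order of 1.17 and C10-C2 with a bond order of 1.14. The allyl fragment shows C9-C7 with a bond order of 1.41 and C1-C9 with a bond order of 1.48. On the ester side of the ring stand C5-C12 with a bond order of 1.26 and C12-C4 with a bond order of 1.50.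

For the breaking bond, the reactant has C7-O3 of length 1.47 Å at the reactant end. The saddle point shows C7-O3 measuring 2.20 Å at the transition state. The guess of 2.42 Å for C7-O3 turned out 0.22 Å too long. The product has C1-C5 at 1.57 Å at the product end. At the transition state the forming bond shows C1-C5 measuring 2.17 Å in the transition state. On this distance, the guess of 2.58 Å for C1-C5 turned out 0.41 Å too long. The potential approximates ωB97M-V with def2-TZVPD. The energy of the saddle point was lowered by three tenths of a kcal/mol, to match DFT on related steps.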